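The reactant side holds one molecule, `C[C:9](C)([NH2:3])[CH:4](N)[C:7]#N`: a carbon with two methyl groups and an amino group, joined to a carbon that bears a second amino group, a hydrogen and the cyano group. On the product side stand `C[C:9](C)=[CH:4]N` and `N#[C:7][NH2:3]`. As drawn, N3-C7 forms, C4-C7 breaks and C9-N3 breaks. The reacting atoms make a ring of four at the transition state, and where the path ends, the product molecules lie side by side in one complex.

The IAO charges on the labelled atoms, at B3LYP-D3(BJ)/def2-SVP, in e, each at the reactant end of the path, at the transition state and at the product end: C7 0.10, 0.15, 0.21; C4 -0.03, -0.07, -0.05; C9 0.16, 0.19, -0.08; N3 -0.56, -0.45, -0.48.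

N3 is the nitrogen of the amino group on the dimethyl carbon, the one that ends up on the cyano carbon; among the labelled atoms N3 has become more positive by 0.11 e on the way to the transition state, more than any other. Most of the shift in charge on the labelled atoms comes after the transition state.

Bond by bond, the Wiberg order (IAO basis, at B3LYP-D3(BJ)/def2-SVP) at the reactant end of the path, the transition state, the product end: N3-C7 0.00, 0.86, 1.23; C4-C7 1.01, 0.76, 0.00; C9-N3 1.01, 0.43, 0.01; C9-C4 0.93, 1.07, 1.71.

N3-C7 joins the amino nitrogen to the cyano carbon, and C4-C7 is the bond that holds the cyano group to the carbon chain; among the bonds that form or break the one furthest along at the transition state is N3-C7, which forms, at 70% of its change in bond order; the one least far along is C4-C7, which breaks, at 25%. Over the bonds that form or break (N3-C7, C4-C7 and C9-N3), and not over those that only change their order, the synchronicity at the transition state comes to 0.75; at 1 all of them would have gone through the same share of their change in bond order. Added up over the changing bonds that end at one atom, the Wiberg orders at the reactant end of the path, at the transition state and at the product end come to: N3 (N3-C7 and C9-N3): 1.01, 1.29, 1.24, at the transition state neither lowest nor highest by as much as 0.10.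

For the passage of the amino group from the chain to the cyano carbon, the calculation gives a 75.8 kcal/mol barrier in electronic energy above the minimum at the reactant end of the path at ωB97M-V/def2-TZVP//B3LYP-D3(BJ)/def2-SVP in the gas phase.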